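`N#C[C:10]1=[C:4](c2cccc(Cl)c2)[O:9][C:2](=[O:1])[C:3]1=[O:6]`

The reactant is built on a five-membered ring with one ring oxygen and four ring carbons. C2 bears the carbonyl oxygen O1 and is bonded to the ring oxygen O9 and to C3. C3 bears a second carbonyl oxygen, O6, and is bonded to C10. C10 carries the cyano group and is doubly bonded to C4, and C4 carries the chlorophenyl ring and is bonded to O9. C2 thus sits between O9 and C3, with C3 next to the carbon that holds the cyano group. The step as drawn is `N#C[C:10]1=[C:4](c2cccc(Cl)c2)[O:9][C:2](=[O:1])[C:3]1=[O:6]>>N#C[C:10]([C:4](c1cccc(Cl)c1)=[O:9])=[C:3]=[O:6].[C-:2]#[O+:1]`.

As drawn, from left to right, this step is a loss of carbon monoxide from a furan-2,3-dione to an alpha-oxoketene.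

Two bonds break, O9-C2 and C2-C3, and both belong to C2, which departs with O1 as carbon monoxide. On the remaining fragment, O9-C4 rises to a double bond, C3-C10 rises to a double bond, and C10-C4 drops to a single bond, while in the departing carbon monoxide C2-O1 rises to a triple bond. C3 stays attached to O6, and C10 keeps the cyano group.

How high is the saddle point between these structures? From which point is its height counted, and how far does the number depend on the level of theory?

The setting, unless another is named: electronic energy, ωB97M-V/def2-TZVP//B3LYP-D3(BJ)/def2-SVP, the gas phase, with a barrier measured from the reactant at its lowest located minimum. The calculation assigns this saddle point a barrier of 28.8 kcal/mol above the reactant at its lowest located minimum, in electronic energy at ωB97M-V/def2-TZVP//B3LYP-D3(BJ)/def2-SVP in the gas phase.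

The left side of the reaction holds one molecule, and two starting points for the count stand side by side in the calculation: the reactant itself, and the minimum at the reactant end of the path. For the second of these, the count comes to a barrier of 28.8 kcal/mol above the minimum at the reactant end of the path, in electronic energy at ωB97M-V/def2-TZVP//B3LYP-D3(BJ)/def2-SVP in the gas phase.

What becomes of the number when the geometries stay as they are and only the level of theory changes? With the saddle point and the minima on both sides kept as optimised at B3LYP-D3(BJ)/def2-SVP, the barrier in electronic energy above the reactant at its lowest located minimum in the gas phase comes to 32.1 kcal/mol at B3LYP-D3(BJ)/def2-SVP, 30.4 kcal/mol at B3LYP-D3(BJ)/6-31G(d), 28.1 kcal/mol at B3LYP-D3(BJ)/def2-TZVP, 35.9 kcal/mol at PBE0-D3(BJ)/def2-TZVP and 28.8 kcal/mol at ωB97M-V/def2-TZVP.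

Each of these can be set against the level on which the geometries were optimised. Within one functional, the basis set is the first thing to vary: going from B3LYP-D3(BJ)/def2-SVP to B3LYP-D3(BJ)/6-31G(d)//B3LYP-D3(BJ)/def2-SVP, in electronic energy in the gas phase, lowers the barrier, counted from the reactant at its lowest located minimum, by 1.7 kcal/mol. A second basis set within that functional provides another comparison: going from B3LYP-D3(BJ)/def2-SVP to B3LYP-D3(BJ)/def2-TZVP//B3LYP-D3(BJ)/def2-SVP, in electronic energy in the gas phase, lowers the barrier, counted from the reactant at its lowest located minimum, by 4.0 kcal/mol. With functional and basis set both changed, going from B3LYP-D3(BJ)/def2-SVP to PBE0-D3(BJ)/def2-TZVP//B3LYP-D3(BJ)/def2-SVP, in electronic energy in the gas phase, raises the barrier, counted from the reactant at its lowest located minimum, by 3.8 kcal/mol.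

Where does the step lead? The right side of the reaction holds two molecules, the alpha-oxoketene and carbon monoxide. What energy separates the two ends of the path?

The step carries a reaction energy of 23.3 kcal/mol between the minima at the two ends of the path, in electronic energy at B3LYP-D3(BJ)/def2-SVP in the gas phase.

The step also has a reaction energy of 14.5 kcal/mol between the minima at the two ends of the path, in electronic energy at ωB97M-V/def2-TZVP//B3LYP-D3(BJ)/def2-SVP in the gas phase.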